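The question is which bonds change in `O=c1o[c:1](-c2ccccc2)[cH:4][cH:6][cH:8]1.CC(=O)[C:2]#[CH:3]>>CC(=O)[C:2]1=[CH:3][C@@H:8]2C(=O)O[C@@:1]1(c1ccccc1)[CH:4]=[CH:6]2`, in what sequence, and how high the barrier is. In the ring of `O=c1[cH:8][cH:6][cH:4][c:1](-c2ccccc2)o1`, C1 carries the phenyl group and is bonded to the ring oxygen, while C8 stands next to the ring carbonyl carbon and carries a hydrogen. C4 and C6 lie between these two ends, each with its hydrogen. In `[CH:3]#[C:2]C(C)=O`, C2 carries the ketone group and C3 is the terminal alkyne carbon with its hydrogen. Two bonds form, C8-C3 and C1-C2. In the drawn adduct, C6-C4 rises to a double bond, C2-C3 drops from a triple to a double bond, and C8-C6 and C4-C1 drop to single bonds. The step drawn here, read from left to right, is a Diels-Alder reaction of a 2-pyrone with an alkyne.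

From the structures, the forecaster reasoned that the ketone on C2 would make C3 the electrophilic end of the alkyne. It reasoned that the ring oxygen would push electron density into the ring carbons and that C8 would pair with C3. The forecaster argued that C1 would be the harder point of contact, since it would end up fully substituted. The forecaster concluded that C8-C3 should run ahead of C1-C2 within one concerted event, with no discrete intermediate. The forecaster reasoned that surrendering the stabilization of the pyrone ring should add to the barrier, and that the activated alkyne should offset part of this. The forecaster pictured the transition state as central, since the surrendered stabilization should pull it toward the product geometry.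

The level is B3LYP-D3(BJ)/def2-SVP in the gas phase and the energies are given in electronic energy, unless something else is named; a barrier is counted from the complex of the two partners; the charges are IAO charges and the bond orders are of Wiberg's kind, in the IAO basis.

The atoms to watch along the path are C8 with C3 and C1 with C2: at 1% of the stretch of the path in which the bonds change the electronic energy at B3LYP-D3(BJ)/def2-SVP in the gas phase is 10.1 kcal/mol above the complex of the two partners, with C8-C3 at 2.50 Å (bond order 0.08), C1-C2 at 2.88 Å (0.03).

Where does the transition state lie? The transition state comes at 32% of the stretch of the path in which the bonds change. The blind forecast that the transition state would be central does not hold: judged by how far the bond changes have come at the transition state, 33% on average (under 40% early, over 60% late), the transition state is early; the per cent of the stretch says where it lies on the way, which is another measure.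

Do C8-C3 and C1-C2 change together or one after the other? The blind forecast that C8-C3 would change before C1-C2 along the path holds: along the path C8-C3 changes before C1-C2. In the calculation, C8-C3 is half changed at 32% of the stretch of the path in which the bonds change, and C1-C2 is half changed at 64% of that stretch. As for the shape of the path, the blind forecast that the path would run in one stage holds: along the path the bonds change in one stage.

How high is the barrier? The calculation gives a 26.2 kcal/mol barrier in electronic energy above the complex of the two partners at ωB97M-V/def2-TZVP//B3LYP-D3(BJ)/def2-SVP in the gas phase. The path itself has a 21.6 kcal/mol barrier in electronic energy above the complex of the two partners at B3LYP-D3(BJ)/def2-SVP in the gas phase. The blind forecast of 22.0 kcal/mol for the barrier in electronic energy above the complex of the two partners at B3LYP-D3(BJ)/def2-SVP in the gas phase lies 0.4 kcal/mol over the calculated value and counts as a hit.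

Turning to C1-C2 and C8-C3 once more, at 99% of the stretch of the path in which the bonds change the electronic energy at B3LYP-D3(BJ)/def2-SVP in the gas phase is 13.1 kcal/mol below the complex of the two partners, with C8-C3 at 1.54 Å (bond order 0.96), C1-C2 at 1.63 Å (0.89).

At 99% of that stretch the path is not yet at its end: the energy there lies 9.7 kcal/mol above the minimum at the product end of the path. The step has a reaction energy of -22.8 kcal/mol in electronic energy between the minima at the two ends of the path at B3LYP-D3(BJ)/def2-SVP in the gas phase.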